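`C[C:2]([CH:6]=[CH2:5])=[CH2:4].O=C[C:3](Cl)=[CH2:8]`

Six atoms make up the ring in which the bonds change: going round, C5, C6, C2, C4, C3 and C8. Four of them come from the diene `C=CC(=C)C`, and two come from the alkene `C=C(Cl)C=O`. With labels, the two molecules read `C[C:2]([CH:6]=[CH2:5])=[CH2:4]` and `O=C[C:3](Cl)=[CH2:8]`.

In the diene, one double bond joins C2 to C4, the other joins C6 to C5, and a single bond joins C2 to C6. C4 and C5 are the two methylene ends. C6 carries one hydrogen, and C2 carries a methyl group, the one substituent on the diene. In the alkene, C8 is a methylene end, while C3 carries both a chlorine atom and an aldehyde group.

The two molecules join at both ends of the diene: C5-C8 forms and C4-C3 forms. Around the ring, C8-C3 drops to a single bond, C2-C4 drops to a single bond, C5-C6 drops to a single bond, and C6-C2 rises to a double bond. The path taken up here is exo, with the diene s-cis. Nothing leaves, and every atom of both molecules ends up in the product.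

That product is `C[C:2]1=[CH:6][CH2:5][CH2:8][C@:3](Cl)(C=O)[CH2:4]1`, a six-membered carbon ring with one double bond, between C2 and C6. The methyl group stays on C2, now a ring alkene carbon, and C6 keeps its hydrogen. C4, C5 and C8 are ring methylene groups. C3 keeps the chlorine atom and the aldehyde group, has C4 and C8 as its ring neighbours, and is a stereocentre. C4 stands between C3 and C2, so one methylene group separates the carbon with the chlorine and the aldehyde from the carbon with the methyl group.

A card of this reaction's class is counted over 39 reactions that we have computed ourselves, each with a path that joins its two ends; each is, as drawn, a Diels-Alder reaction; all of them are computed here along the path that puts the dienophile's carbonyl, cyano or nitro group exo (away from the diene's inner carbons) and places the carbon that bears it 1,3 to the diene's substituted carbon on the new ring, and pair a 2-substituted open-chain diene with a 1,1-disubstituted alkene. At ωB97M-V/def2-TZVP//B3LYP-D3(BJ)/def2-SVP in the gas phase, all energies are electronic; a barrier counts from the separated molecules. On the card the middle eight tenths of the barriers run from 15.8 kcal/mol to 18.5 kcal/mol, around a median of 17.6 kcal/mol. The card's test on itself: each member is left out in turn and given the median of the others; the mean absolute error is 1.0 kcal/mol, and 90% of the estimates lie within two kcal/mol. The card's estimate for this reaction, made without it, comes to 17.6 kcal/mol. The barrier from the calculation itself is 16.8 kcal/mol. This barrier lies inside the span in which eight of ten of the card's barriers lie. At 0.8 kcal/mol too high, the estimate's miss is about as large as the card's mean error of 1.0 kcal/mol. At the saddle point, C5-C8 measures 1.99 Å to 2.11 Å in eight of ten of the card's reactions, 2.05 Å by the card's estimate and 2.01 Å in the calculation; C4-C3 measures 2.45 Å to 2.64 Å in eight of ten of the card's reactions, 2.53 Å by the card's estimate and 2.63 Å in the calculation. Judged by how far the bond changes have come, the transition state is early.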